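`[CH:1]#[N+:8][CH2-:4].FC[C:9]#[CH:5]>>FC[C:9]1=[CH:5][CH2:4][N:8]=[CH:1]1`

`COc1ccc([C:1]#[N+:8][CH2-:4])cc1.FC[C:9]#[CH:5]>>COc1ccc([C:1]2=[N:8][CH2:4][CH:5]=[C:9]2CF)cc1`

One class holds both reactions shown: taken from left to right as drawn, either one is a 1,3-dipolar cycloaddition of a nitrile ylide to an alkyne.

One group differs: C1 carries a hydrogen in the hydrogen member and a 4-methoxyphenyl group in the 4-methoxyphenyl member. Left-hand side, both members: two molecules. One is the nitrile ylide, with C1 triple-bonded to N8, a formal positive charge on N8, and N8 bonded to the methylene carbon C4, which has the formal negative charge. The other is the alkyne, with C9 triple-bonded to C5, a fluoromethyl group on C9 and a hydrogen on C5. Right-hand side, both members: one neutral molecule with a five-membered ring of four carbons and one nitrogen. New bonds: C1-C9 forms and C4-C5 forms, and these two close the ring. No pair of atoms bonded on the left is unbonded on the right. C9-C5 is a triple bond on the left and a double bond on the right. The carbon-nitrogen triple bond of the ylide is a double bond in the ring, and both formal charges are gone. Note for later, the changed group sits directly on C1, an atom that gains a new bond, on both sides of the reaction. On the right, C1 is the ring carbon between N8 and C9. The 4-methoxyphenyl group is joined to C1 through a carbon of its phenyl ring, and its methoxy group stands para to that carbon.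

Lower means more negative or less positive, and a lower member is named only where the two differ by more than 1.0 kcal/mol; a reaction energy is, for both members, the difference between the separate, relaxed molecules of the two sides, left-hand side subtracted from right-hand side; only the kind of energy changes; level and medium stay B3LYP-D3(BJ)/def2-SVP and the gas phase; the structures of reactants and products were optimised once, at B3LYP-D3(BJ)/def2-SVP, and their harmonic frequencies come from that level too; each free energy is that of ideal gases at 1 atm and 298.15 K; where two molecules become one, the free motion of two is traded for vibration in one, and the entropy so lost puts the reaction energy in free energy above the electronic one.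

In electronic energy the hydrogen member shows a reaction energy of -94.5 kcal/mol, the 4-methoxyphenyl member one of -93.6 kcal/mol; the two differ by 0.9 kcal/mol: too close to call.

For the reaction energy in free energy the calculation returns -75.8 kcal/mol for the hydrogen member and -74.4 kcal/mol for the 4-methoxyphenyl member; the difference comes to 1.4 kcal/mol, and the lower value belongs to the hydrogen member.

The difference, the 4-methoxyphenyl member's reaction energy less the hydrogen member's, is what a formal exchange would cost or give: the 4-methoxyphenyl member's reaction forwards together with the hydrogen member's backwards.

Between electronic energy and free energy the shifts in reaction energy are +18.7 kcal/mol for the hydrogen member, +19.2 kcal/mol for the 4-methoxyphenyl member; that takes the difference from +0.9 kcal/mol to +1.4 kcal/mol: a change of 0.5 kcal/mol.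

Within the class (175 counted pairs from 187 reactions), a pair's difference changes by a median of 0.4 kcal/mol, against 19.3 kcal/mol for a reaction energy alone, both as sizes; in eight pairs out of ten the change is 0.8 kcal/mol or less; a lower member is named in electronic energy in 99 pairs; in free energy that member stays lower in 82, gives way in none, and the call is too close in 17; the pairs counted for the class include this pair.

On a further pair from this class, take the difference in free energy to be its value in electronic energy: within 0.8 kcal/mol of that value eight times out of ten; of the 99 ranked pairs the ranking survives in 82; a difference changes by 0.4 kcal/mol in the median, a reaction energy on its own shifts by 19.3 kcal/mol: at least twice as much; agreement between the two settings is counted; the accuracy of the harmonic treatment is a separate matter.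

This pair: a change of 0.5 kcal/mol in the difference, within the 0.8 kcal/mol that covers eight pairs in ten; no ranking can be given in electronic energy; in free energy the hydrogen member is the lower.

How often such an estimate holds was counted on some computed cases of the class; for further cases it may hold less often.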